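Student: When somebody quotes "the barrier" for this cycloaddition, which number do they mean?

Tutor: Look at the structures before any number. The dipole `C=CC[N+:3](=[CH2:4])[O-:7]` has an unsubstituted methylene at C4, an allyl group on N3 and the formally negative O7 on the formally positive N3. The alkene `C[C:2](C(F)(F)F)=[CH2:5]` has a plain methylene end at C5, while C2 bears a methyl group and a trifluoromethyl group. C4-C5 forms and O7-C2 forms, which gives the ring of `C=CC[N:3]1[CH2:4][CH2:5][C@@:2](C)(C(F)(F)F)[O:7]1`. C4-N3 drops to a single bond, and C5-C2 drops to a single bond.

The forecaster reasoned that a dipole with nothing conjugating on its carbon end should be reactive. It reasoned that the trifluoromethyl group should make the alkene a good partner for the oxygen end. It expected the fully substituted carbon being made at C2 to push the barrier up somewhat. For the reaction energy, the forecaster argued that trading pi bonds for two sigma bonds should release much energy, and that the ring and the loss of the dipole's own stabilisation should temper it.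

One convention comes next: unless something else is named, an energy here is an electronic energy at ωB97M-V/def2-TZVP on geometries from B3LYP-D3(BJ)/def2-SVP in the gas phase, and a barrier is counted from the separated molecules. The path computed for this step runs through the endo saddle point, though the exo one is lower in energy. Endo and exo go by the alkene's methyl group here, and not by its trifluoromethyl group. For the saddle point the calculation gives a barrier in electronic energy above the separated molecules at ωB97M-V/def2-TZVP//B3LYP-D3(BJ)/def2-SVP in the gas phase that comes to 12.4 kcal/mol. The blind forecast of 15.5 kcal/mol for the barrier in electronic energy above the separated molecules at ωB97M-V/def2-TZVP//B3LYP-D3(BJ)/def2-SVP in the gas phase lies 3.1 kcal/mol over the calculated value. On the product side, the blind forecast of -31.0 kcal/mol for the reaction energy in electronic energy between the separate, relaxed molecules of the two sides at ωB97M-V/def2-TZVP//B3LYP-D3(BJ)/def2-SVP in the gas phase lies 7.0 kcal/mol over the calculated value.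

Now change the kind of energy and keep the saddle point. With vibrations in their ground state we get a barrier in electronic energy with zero-point energy above the separated molecules at ωB97M-V/def2-TZVP//B3LYP-D3(BJ)/def2-SVP in the gas phase that comes to 13.8 kcal/mol. Thermal terms lead to a barrier in enthalpy above the separated molecules at ωB97M-V/def2-TZVP//B3LYP-D3(BJ)/def2-SVP in the gas phase that comes to 13.2 kcal/mol. The free energy of activation is the free energy of the saddle point minus that of the reactants, entropy included, at a stated temperature and standard state. Here it appears as a barrier in free energy (harmonic, 1 atm) above the separated molecules at ωB97M-V/def2-TZVP//B3LYP-D3(BJ)/def2-SVP in the gas phase that comes to 27.2 kcal/mol. Treating the low modes differently yields a barrier in free energy (low modes after Grimme, 1 atm) above the separated molecules at ωB97M-V/def2-TZVP//B3LYP-D3(BJ)/def2-SVP in the gas phase that comes to 27.7 kcal/mol. The other standard state brings a barrier in free energy (harmonic, 1 M) above the separated molecules at ωB97M-V/def2-TZVP//B3LYP-D3(BJ)/def2-SVP in the gas phase that comes to 25.3 kcal/mol.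

Then the method, on unchanged geometries: the barrier in electronic energy above the separated molecules in the gas phase, always with the saddle point and the minima on both sides as optimised at B3LYP-D3(BJ)/def2-SVP, comes to 6.1 kcal/mol at B3LYP-D3(BJ)/def2-SVP, 14.7 kcal/mol at B3LYP/6-31G(d), 10.5 kcal/mol at M06-2X/6-311+G(d,p), 12.1 kcal/mol at ωB97X-D/6-311+G(d,p) and 12.4 kcal/mol at ωB97M-V/def2-TZVP. The medium comes at the end, and going from the gas phase to a conductor-like polarizable continuum model of acetonitrile at B3LYP-D3(BJ)/def2-SVP, in electronic energy, raises the barrier, counted from the separated molecules, by 1.7 kcal/mol. In the second model of that solvent, going from the gas phase to the SMD (solvation model based on density) continuum model of acetonitrile at B3LYP-D3(BJ)/def2-SVP, in electronic energy, moves the barrier, counted from the separated molecules, by 0.6 kcal/mol, which counts as about the same.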